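Student: Which bonds change in `CCCC(=O)[N:1]=[S@:5](C)[CH2:7][CH:6]=[CH2:4]>>CCCC(=O)[N:1]([CH2:4][CH:6]=[CH2:7])[S:5]C`, and between which atoms?

Tutor: Look at the groups around the reacting atoms in the reactant. S5 carries a methyl group and the allyl chain through its methylene carbon C7, and it is drawn with a double bond to N1 and as a stereocentre. N1 bears the butanoyl group through the carbonyl carbon. The step drawn here, read from left to right, is a [2,3] rearrangement of an allyl sulfilimine to an N-allyl sulfenamide. Along the allyl chain, C7 is singly bonded to C6, and C6 is doubly bonded to the methylene end C4. The new bond C4-N1 forms at that methylene end, and C7-S5 breaks in the same step. C6-C7 rises to a double bond, and C4-C6 drops to a single bond. The nitrogen-sulfur link, drawn double in the reactant, is drawn single in the product. There N1 has three singly bonded partners: the carbonyl carbon, C4 and S5. S5 has two partners, N1 and the methyl carbon, and the product is drawn with no stereocentre at sulfur.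

Every structure stays as optimised in the gas phase; a solvent model changes the energy alone; as its zero a barrier has the reactant at its lowest located minimum; every barrier here is an electronic energy at B3LYP-D3(BJ)/def2-SVP. This step's barrier is 17.5 kcal/mol in a conductor-like polarizable continuum model of acetonitrile and 16.8 kcal/mol in the SMD (solvation model based on density) continuum model of acetonitrile; that makes a shift of -0.7 kcal/mol. Across the 43 steps counted in this class, the same change of model shifts the barrier by -0.7 kcal/mol in the median, and by -0.8 kcal/mol to -0.4 kcal/mol in eight of ten; this step belongs to those counted and lies within that span. If a further step of this class is in question, the class's rule gives that step's barrier in the SMD model of acetonitrile as the one in the conductor-like model of acetonitrile less 0.7 kcal/mol, plus or minus 0.3 kcal/mol (so far does the span reach from its median); the margin is on the shift alone, not on how true either model is. For the step at hand, 17.5 kcal/mol less 0.7 kcal/mol gives 16.8 kcal/mol, the very value computed in the SMD model of acetonitrile, to the tenth; without the 0.7 kcal/mol of the rule the gap is 0.7 kcal/mol. On the same geometries the more reliable ωB97M-V/def2-TZVP puts this step's gas-phase barrier 10.5 kcal/mol higher than B3LYP-D3(BJ)/def2-SVP does.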